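`O=C[C:9]1=[CH:1][C@H:3](c2ccccc2)[N:8]=[N:7][CH2:2]1>>O=C[C:9](/[CH:1]=[CH:3]\c1ccccc1)=[CH2:2].[N:8]#[N:7]`

`Br[C:9]1=[CH:1][C@@H:3](c2ccccc2)[N:8]=[N:7][CH2:2]1>>Br[C:9](/[CH:1]=[CH:3]\c1ccccc1)=[CH2:2].[N:8]#[N:7]`

Each of the two reactions drawn here, read from left to right, is a retro-Diels-Alder loss of dinitrogen from a 3,6-dihydropyridazine to a diene.

The formyl member and the bromo member share one skeleton: a six-membered ring of four carbons and two nitrogens, with one carbon-carbon double bond and one nitrogen-nitrogen double bond. Going round the ring, C9 is double-bonded to C1, C1 is joined to C3, C3 to N8, N8 is double-bonded to N7, N7 is joined to the methylene carbon C2, and C2 is joined to C9. C3 carries one hydrogen and a phenyl group. No bond forms in either reaction. Two bonds break, C3-N8 and C2-N7. The two nitrogens leave as dinitrogen, and N7-N8 becomes its triple bond. In the carbon chain that stays, C3-C1 rises to a double bond, C9-C2 rises to a double bond and C1-C9 drops to a single bond. The product beside dinitrogen is an open-chain diene with the phenyl group on C3 and a methylene end at C2. One group is changed: C9 bears a formyl group in the formyl member and a bromo group in the bromo member. C9 is the end of neither broken bond; it is directly bonded to C2, which carried N7, and C1 stands between C9 and C3.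

The geometries come from B3LYP-D3(BJ)/def2-SVP for both levels; two barriers that lie 1.0 kcal/mol or less apart count as too close to call; the kind of energy and the medium stay the same throughout: electronic energy, in the gas phase; the two barriers have one kind of zero: the reactant at its lowest located minimum.

At B3LYP-D3(BJ)/def2-SVP the calculation gives 7.0 kcal/mol for the formyl member and 9.5 kcal/mol for the bromo member: the formyl member has the lower one, by 2.5 kcal/mol.

At ωB97M-V/def2-TZVP the barrier is 12.2 kcal/mol for the formyl member and 13.6 kcal/mol for the bromo member: the formyl member has the lower one, by 1.4 kcal/mol.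

The change from B3LYP-D3(BJ)/def2-SVP to ωB97M-V/def2-TZVP moves the formyl member's barrier by +5.2 kcal/mol and the bromo member's by +4.1 kcal/mol; the bromo member's barrier less the formyl member's makes a gap of +2.5 kcal/mol before the change and of +1.4 kcal/mol after, a move of 1.1 kcal/mol.

Among 315 counted pairs that 253 reactions of the class form, a single barrier moves by a median of 3.4 kcal/mol, the gap of a pair by a median of 0.4 kcal/mol, signs left aside; eight of ten gaps keep within 0.8 kcal/mol; the order that is called at B3LYP-D3(BJ)/def2-SVP, in 144 pairs, stands at ωB97M-V/def2-TZVP in 120, is turned round in none and is too close to call in 24; this pair is one of those counted.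

When a further pair of the class is taken up, what the gap is at B3LYP-D3(BJ)/def2-SVP serves as the estimate at ωB97M-V/def2-TZVP, and 0.8 kcal/mol is what eight of ten keep within; a single barrier is another matter: its median move, 3.4 kcal/mol, is at least twice the gap's, 0.4 kcal/mol; these numbers are on the change of level alone, not on how true either level is.

With 1.1 kcal/mol, the move of this pair's gap lies beyond the 0.8 kcal/mol that eight of ten keep; the order of the two holds, with the formyl member the lower at B3LYP-D3(BJ)/def2-SVP as at ωB97M-V/def2-TZVP.

How often such an estimate holds was counted on some computed cases of the class; for further cases it may hold less often.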